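The forecaster could see the two drawn reactants, the drawn product and the list of bonds that change; it could see no geometry, no energy and no bond order from the calculation. In the labelled drawing the step reads `C[C:3](F)=[C:4]=O.C[C:7]1=[CH:2]C1>>C[C@:3]1(F)[C:4](=O)[C@H:2]2C[C@@:7]12C`. For the names used below, partner A is `C[C:3](F)=[C:4]=O`, which bears C3 and C4, and partner B is `C[C:7]1=[CH:2]C1`, which bears C2 and C7. In partner A, C3 carries a methyl group and a fluorine atom, and C4 is the carbon that is double-bonded to oxygen. In partner B, a three-membered ring holds the double bond between C2 and C7; C7 carries a methyl group and C2 carries a hydrogen atom. Two bonds form, C3-C7 and C4-C2, and a four-membered ring with a carbonyl group results, fused to the three-membered ring. In the drawn product C3-C4 drops to a single bond and C2-C7 drops to a single bond.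

From these structures alone the forecaster reasoned that C4 would be the electrophilic site and would engage the ring double bond while C3 closed its bond much later. The fluorine atom was thought to sharpen the electrophilic character of C4. The forecaster argued that the methyl group on C3 would help to keep C3 away from its partner atom at the transition state. It reasoned that C4 would go to the unsubstituted ring carbon, so that positive character should build on the methyl-bearing carbon. On the energy side, the forecaster assumed that the small ring would make the double bond unusually reactive, so that the barrier should lie below that of an ordinary alkene. The forecaster thought that the required mode of approach would still cost something, so that the barrier should not vanish. One forming bond was expected to be stretched beyond a full bond at the transition state, and the other was expected to be still open. Because few bonding changes were expected at that point, and because the step should release energy, the forecaster concluded that the transition state would come early.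

The geometry of the saddle point comes before any energy. The optimised structure has C4-C2 at 1.93 Å at the transition state, against C4-C2 at 1.49 Å at the product end of the path. For this contact, the blind forecast of 2.05 Å for C4-C2 at the transition state came out 0.12 Å too long, which counts as a hit. The other pair of atoms is found with C3-C7 at 3.04 Å, and the same pair ends with C3-C7 at 1.54 Å at the product end of the path. The blind forecast of 2.65 Å for C3-C7 at the transition state came out 0.39 Å too short.

The height of the saddle point needs a convention: energies are given in electronic energy at ωB97M-V/def2-TZVP//B3LYP-D3(BJ)/def2-SVP in the gas phase, unless something else is named, and a barrier is counted from the complex of the two partners. A first view takes the separated molecules as the starting point and splits the climb into parts: the 17.9 kcal/mol of electronic energy to distort partner A, the 6.3 kcal/mol of electronic energy to distort partner B and the electronic interaction energy of -19.5 kcal/mol between them add up to the barrier of 4.7 kcal/mol in electronic energy above the separated molecules at B3LYP-D3(BJ)/def2-SVP in the gas phase. Counted from the complex, the calculation finds a barrier of 13.5 kcal/mol in electronic energy above the complex of the two partners at ωB97M-V/def2-TZVP//B3LYP-D3(BJ)/def2-SVP in the gas phase. On this quantity, the blind forecast of 11.0 kcal/mol for the barrier in electronic energy above the complex of the two partners at ωB97M-V/def2-TZVP//B3LYP-D3(BJ)/def2-SVP in the gas phase came out 2.5 kcal/mol too low. The whole step comes with a reaction energy of -67.0 kcal/mol in electronic energy between the minima at the two ends of the path at ωB97M-V/def2-TZVP//B3LYP-D3(BJ)/def2-SVP in the gas phase.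

The remaining question is how far the bonding has come at the saddle point. Here bond orders are Wiberg bond orders in the IAO basis and charges are IAO charges, at B3LYP-D3(BJ)/def2-SVP. In these terms C4-C2 has covered 39% of the way to its product bond order at the transition state, and C3-C7 has covered 9% of the way to its product bond order. Over both, the two forming bonds have made 24% of their change in bond order on average. As to the position of the saddle point on the path, the blind forecast that the transition state would be early holds: the transition state is early.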